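How high does the saddle point of this step stand?

The step as drawn: `c1(NC(=O)c2ccccc2C)ccc(cc1)C(=O)N1CC[CH2:1][C@@H:9](c2ccccc12)[O:3][C:8](=[O:5])C>>[OH:5][C:8](C)=[O:3].c12ccccc2N(CC[CH:1]=[CH:9]1)C(=O)c1ccc(cc1)NC(c1ccccc1C)=O`. The reaction is a loss of acetic acid from an acetate.

Which bonds have to change? In the reactant, C9 carries the acetate through O3, and its neighbour C1 carries H1. In the products, O5 bears the former H1, and C1 and C9 share a double bond. So O5-H1 forms, while O3-C9 and C1-H1 break. Within the acetate, C8-O5 falls to a single bond and C8-O3 becomes a double bond. C9-C1 rises to a double bond as well.

What surrounds the reacting atoms? C9 is bonded directly to a benzene ring. The ring around them has seven members, among them an amide nitrogen and two carbons shared with that benzene ring.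

How far apart do the atoms lie at the transition state? The computation gives an O3-C9 distance of 1.46 Å at the reactant end of the path and C1-H1 at 1.09 Å at the reactant end. Against these stand O5-H1 at 1.47 Å and O3-C9 at 2.15 Å and C1-H1 at 1.22 Å at the transition state. For acetic acid, the optimised structure shows O5-H1 measuring 0.98 Å in the path's last minimum.

How much of each bond is present at that geometry? Bond orders are Wiberg's, from GFN2-xTB. The three bonds that form or break show O5-H1 with a bond order of 0.23 in the transition state, O3-C9 with a bond order of 0.23 and C1-H1 with a bond order of 0.57. Around the acetate carbon C8 lie C8-O5 with a bond order of 1.45 and C8-O3 with a bond order of 1.47. Between the two reacting ring carbons stands C9-C1 with a bond order of 1.30.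

Now the energy of this structure. Both energies and geometries were computed with OrbMol v2, which is a neural network potential. The potential imitates ωB97M-V/def2-TZVPD. Electronic energies were corrected by a small network trained on related steps at the potential's target DFT level. Throughout, gas-phase electronic energy is meant, counted from the minimum on the reactant side. For this step the calculation yields a 49.3 kcal/mol barrier. One initial conformer underlies the barrier.

And where do the products lie? The computed balance of the step is a 5.6 kcal/mol reaction energy, from the first minimum to the last, with the products still together as one complex. Zero-point energy is left out of the electronic energies, while a hydrogen moves in this step.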